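Start with what you can read off the drawing, the groups on and next to the reacting atoms: `[H]/[N:9]=[CH:2]\[C:6](=C)[CH:8](O)[OH:1]>>O[CH:8]=[O:1].C=[C:6]=[CH:2][NH2:9]`. A class means here the same pattern of bonds that form, break or change their order, between the same elements; its members are steps of two public data sets, computed anew.

What do you see in the reactant `[H]/[N:9]=[CH:2]\[C:6](=C)[CH:8](O)[OH:1]`? Take C8 to begin with. It bears one hydrogen and two hydroxyl groups, which makes it a diol carbon. One of those hydroxyl groups is labelled, O1 with its hydrogen H1; the other carries no label, and it stays as drawn. C8 is joined to C6, and C6 carries a methylene end through a double bond that also stays as drawn. C6 is joined to C2 as well, so C8 and C2 both hang on C6. And what sits on C2? One hydrogen and a double bond to N9, an imine nitrogen bearing one hydrogen of its own.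

Which bonds have to change? The hydrogen H1 passes from oxygen to nitrogen: O1-H1 breaks and N9-H1 forms. C8-C6 breaks, and this is the bond that cuts the molecule in two. C8-O1 rises to a double bond, C6-C2 rises to a double bond, and C2-N9 drops to a single bond. How are the atoms arranged on the way? At the saddle point the reacting atoms O1, H1, N9, C2, C6 and C8 form a ring of six atoms.

What comes out? On one side stands formic acid, `[O:1]=[CH:8]O`, with its new double bond from C8 to O1. On the other stands the allene `C=[C:6]=[CH:2][NH2:9]`: C6 bears a double bond to each of its carbon neighbours, and N9 is an amino nitrogen holding the former H1.

Barriers from the minimum at the reactant end of the path, in electronic energy, in the gas phase, on geometries optimised at B3LYP-D3(BJ)/def2-SVP. From M06-2X/def2-TZVP to ωB97M-V/def2-TZVP this step's barrier goes from 49.4 kcal/mol to 49.9 kcal/mol: by +0.5 kcal/mol. Eight of ten of the 31 steps of its class computed alike show a move between -0.1 kcal/mol and +1.4 kcal/mol, with a median of +0.5 kcal/mol: this step lies inside that span. A small median move, +0.5 kcal/mol: what counts on a next step of this class computed alike is the allowance, 0.9 kcal/mol around the barrier at M06-2X/def2-TZVP with the median added: it held in eight of ten or more of these steps. For this step too the sum came within the allowance: 49.9 kcal/mol, 0.0 kcal/mol from its barrier at ωB97M-V/def2-TZVP; taken as it is, the barrier at M06-2X/def2-TZVP misses that at ωB97M-V/def2-TZVP by 0.5 kcal/mol; this step is itself among the 31 steps counted.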